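Notes to self on one rearrangement, `C[C:8]1(C)O[C@@:1]1(O)[N:6]=[C:7]=O>>C[C:8]1(C)O[C:1](O)=[N:6][C:7]1=O`.

What sits where, read off the drawing. The reactant `C[C:8]1(C)O[C@@:1]1(O)[N:6]=[C:7]=O` is a three-membered ring made of C8, C1 and an oxygen. C8 carries two methyl groups. C1 carries a hydroxyl group and the nitrogen N6 of an isocyanate group, whose carbon is C7. The product `C[C:8]1(C)O[C:1](O)=[N:6][C:7]1=O` is a five-membered ring holding C8, the ring oxygen, C1, N6 and C7; the oxygen is bonded to both C8 and C1 on both sides of the equation.

Which bonds have to change? C8-C1 breaks. C8-C7 forms. In the drawing, C7-N6 drops to a single bond and C1-N6 rises to a double bond. The four reacting atoms C8, C1, N6 and C7 make a four-membered ring at the saddle point.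

What would one expect from the structures alone? The forecaster reasoned that the two methyl groups would let C8 tolerate partial positive character while it bridges C1 and C7. It reasoned that the hydroxyl group and the ring oxygen could push electron density toward C1 as the old bond loosens. The forecaster pictured C7 as an electrophilic centre that should accept the incoming carbon easily. Opening the small ring was expected to make the step cheaper than an ordinary alkyl shift, while bending the isocyanate group toward C8 was expected to cost something. For the geometry the forecaster pictured an unsymmetrical bridge, in which the old bond would be stretched and the new contact would be the longer of the two. It reasoned that the small-ring bond would give way readily while the new bond would still be immature, so the breaking should be further along than the making.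

Now the saddle point itself. For the two distances the calculation gives this comparison: C8-C1 at the transition state, 1.84 Å, is shorter than C8-C7, 2.15 Å. On the breaking bond: the blind forecast of 1.98 Å for C8-C1 at the transition state is 0.14 Å longer than the calculated value and counts as a hit. On the forming bond: the forecast of 2.15 Å for C8-C7 is exactly the calculated value and counts as a hit.

How far has each bond come? A word on definitions before that: the charges are IAO charges and the bond orders are of Wiberg's kind, in the IAO basis, at B3LYP-D3(BJ)/def2-SVP on the data set's geometries. The calculation gives C8-C1 with a bond order of 0.39 at the transition state and C8-C7 with a bond order of 0.29. As shares of the change: C8-C1 has made 57% of its change in bond order, and C8-C7 has made 30% of its change in bond order. On the two changing bonds: the blind forecast that C8-C1 would be further along than C8-C7 at the transition state holds: C8-C1 is further along than C8-C7 at the transition state. The two carbon-nitrogen bonds come out as C7-N6 with a bond order of 1.51 at the transition state and C1-N6 with a bond order of 1.06. Where does the positive charge sit among the three carbons? The calculation gives C8 with a charge of 0.07 e, C7 with a charge of 0.49 e and C1 with a charge of 0.59 e. Does the saddle point look like either side? Averaged, the two forming and breaking bonds have made 44% of their change in bond order on average, and the transition state is central.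

Only now the energies, with the convention up front: what follows is electronic energy at B3LYP-D3/TZVP in the gas phase wherever nothing else is named, with each barrier counted from the reactant as the data set optimised it on its own. Bond orders and charges are ours, at B3LYP-D3(BJ)/def2-SVP on the geometries of the RGD1 data set; the energies are that set's own, at B3LYP-D3/TZVP; the set assigned the saddle point to this reaction with a trained classifier, and it reports no path followed from it at a DFT level. The data set lists this step in the opposite direction: the side told here as the reactant is the one that it lists as the product, and the barrier told here is counted from the data set's own energies of the saddle point and of that side.

How high is the climb? The calculation gives a 48.2 kcal/mol barrier in electronic energy at B3LYP-D3/TZVP in the gas phase (above the reactant as the data set optimised it on its own). On the barrier height: the blind forecast of 28.0 kcal/mol for the barrier in electronic energy at B3LYP-D3/TZVP in the gas phase (above the reactant as the data set optimised it on its own) lies 20.2 kcal/mol under the calculated value. How do the two sides compare? The calculation gives a reaction energy in electronic energy at B3LYP-D3/TZVP in the gas phase (between the molecules of the two sides, each as the data set optimised it on its own) that comes to -28.0 kcal/mol. For the way back, from the five-membered ring, the calculation gives a 76.2 kcal/mol reverse barrier in electronic energy at B3LYP-D3/TZVP in the gas phase (above the product as the data set optimised it on its own).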